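`c1cc([c:4]([O-:3])c2ccccc21)C1C[C@H](c2cc(OC)ccc2)NN=1.[CH3:5][Cl:1]`

The bond O3-C5 has to be made and the bond C5-Cl1 has to be broken, as drawn in `c1cc([c:4]([O-:3])c2ccccc21)C1C[C@H](c2cc(OC)ccc2)NN=1.[CH3:5][Cl:1]>>c1ccc(OC)cc1[C@@H]1NN=C(c2[c:4]([O:3][CH3:5])c3c(cccc3)cc2)C1.[Cl-:1]`. In the substrate O3 carries the formal negative charge and is bonded to the ring carbon C4; in the chloromethane C5 is the methyl carbon, bonded to Cl1. In the products O3 is bonded to both C4 and C5, and Cl1 stands alone with the negative charge. The step is a halide displacement at carbon by an aryloxide. What has to be known before anyone quotes a barrier for this step? Which kind of energy is meant, and counted from which zero? How far apart do the answers lie?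

One convention comes ahead of any figure: counting starts at the separated molecules, with gas-phase electronic energy, unless noted. Energies and structures are those of a neural network potential, OrbMol v2. Begin with the bare electronic energy: this step has a barrier of 8.1 kcal/mol, in electronic energy, above the separate molecules. The path started from a single initial conformer.

What does the next kind of energy do to that figure? Free energy here carries a particular handling of soft vibrations. The treatment of low modes after Grimme places each vibration's entropy between that of a harmonic oscillator and that of a free rotor, closer to the rotor the softer the vibration, while zero-point energy and enthalpy stay harmonic. With that treatment the step has a barrier of 20.2 kcal/mol, in free energy (low modes after Grimme, 1 atm and 298 K), above the separated molecules. Free energy in place of electronic energy raises the barrier from the separated molecules by 12.1 kcal/mol.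

A sceptic asks next about the zero. What becomes of the figure when the substrate and the chloromethane are counted as one bound unit? Here this step has a barrier of 18.0 kcal/mol, in electronic energy, above the two partners' complex. From the two partners' complex the electronic barrier is 9.9 kcal/mol higher than from the separate molecules. And in free energy, for that same unit, this step has a barrier of 19.2 kcal/mol, in free energy, above the two partners' complex. The potential was trained to match ωB97M-V in def2-TZVPD.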